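The bonds to be made in `C[C:6]#[N+:5][O-:3].C[CH:7]=[S:4]>>C[C:6]1=[N:5][O:3][C@@H:7](C)[S:4]1` are C6-S4 and O3-C7. As drawn, from left to right, this step is a 1,3-dipolar cycloaddition of a nitrile oxide to a thiocarbonyl group. On the left stands the nitrile oxide `C[C:6]#[N+:5][O-:3]`: C6 carries a methyl group and a triple bond to N5, and N5, with a formal positive charge, is bonded to O3, with a formal negative charge. Its partner is the thioaldehyde `C[CH:7]=[S:4]`, in which C7 carries one hydrogen and a methyl group and is double-bonded to S4. On the right stands one neutral molecule, `C[C:6]1=[N:5][O:3][C@@H:7](C)[S:4]1`, with a ring of five atoms in the order C6, N5, O3, C7, S4. C6-N5 drops to a double bond, and S4-C7 drops to a single bond. The formal charges on N5 and O3 are absent from the product. C7 now bears four different substituents, O3, S4, the methyl group and hydrogen, and the product is drawn as a single enantiomer. The comparison is of electronic energies in the gas phase; one set of geometries, optimised at B3LYP-D3(BJ)/def2-SVP, serves both levels; reaction energies are differences between the separate, relaxed molecules of the two sides. The reaction energy of this step is -41.8 kcal/mol at B3LYP-D3(BJ)/def2-SVP, -48.8 kcal/mol at ωB97M-V/def2-TZVP: the reaction energy shifts by -7.0 kcal/mol. For this class (71 counted steps), the median shift is -7.5 kcal/mol and eight of ten fall between -9.4 kcal/mol and -6.5 kcal/mol; this step, one of those counted, lies inside that span. For a further step in this class, the class's rule gives that step's reaction energy at ωB97M-V/def2-TZVP as the one at B3LYP-D3(BJ)/def2-SVP less 7.5 kcal/mol; 1.9 kcal/mol is the margin, as far as that span reaches from the median; the margin is on the shift between the two levels alone, not on how accurate either level is. This step by the rule: -41.8 kcal/mol less 7.5 kcal/mol comes to -49.3 kcal/mol, against -48.8 kcal/mol at ωB97M-V/def2-TZVP, a gap of 0.5 kcal/mol, inside the margin.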